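The forecaster pictured a vinyl group walking from one carbon to another. In its view the migrating carbon would bridge the two carbons with both partial bonds present at once.

What do the drawn structures show? The reactant is `C=[CH:4][C:2](=[O:5])/[C:6](N)=[C:3](/N)O` and the product is `C=[CH:4][C@@:3](N)(O)[C:6](N)=[C:2]=[O:5]`. The vinyl carbon C4 is attached to the carbonyl carbon C2 at the start. At the end it is attached to C3, the carbon that carries an amino group and a hydroxy group. C3-C4 forms and C2-C4 breaks. C6, which bears the other amino group, lies between C2 and C3. C3-C6 drops to a single bond, and C2-C6 rises to a double bond. The carbonyl carbon thus ends up with two double bonds, one on either side, and C3 ends up with four single bonds.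

How hard should the shift be? The forecaster reasoned that the vinyl group could help in the bridging through its own double bond. It reasoned that the two heteroatom groups on C3 would push electron density toward the incoming carbon. The forecaster thought that the product would give up the conjugation of the starting material, and that the cumulated unit would be costly in spite of its amino group. The forecaster concluded that a neutral closed-shell migration of this kind should carry a large barrier.

Where should the saddle point lie, and how should it look? The forecaster assumed that the step would cost energy, so it expected a transition state close to the product side. It expected both partial bonds to be stretched to a similar region, and it expected the breaking bond to be somewhat shorter than the forming one.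

What geometry does the calculation give? The reacting atoms form a ring of four atoms at the saddle point. C2, C6, C3 and C4 are its members. The calculation starts from C2-C4 measuring 1.51 Å at the reactant end of the path and ends with C3-C4 measuring 1.52 Å at the product end of the path. In between, C3-C4 at the transition state, 1.95 Å, is longer than C2-C4, 1.89 Å. The saddle point carries a single imaginary frequency of 589i cm-1, and the path has a single stage.

How far have the bonds changed there? A word on terms is needed: by bond order is meant the Wiberg bond order in the IAO basis, by charge the IAO charge, at B3LYP-D3(BJ)/def2-SVP. The calculation gives a C3-C4 bond order of 0.48 at the transition state and a C2-C4 bond order of 0.47. For the pair, on average the two forming and breaking bonds stand at 51% of their change in bond order. The flanking bonds of the ring show a C2-C6 bond order of 1.46 and a C3-C6 bond order of 0.99. The calculation also gives a synchronicity of 0.98 at the transition state.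

Does the migrating carbon take up charge? The calculation gives C4 with a charge of -0.16 e at the reactant end of the path and C4 with a charge of -0.25 e at the transition state.

How high is the climb? For what comes now, energies are given in electronic energy at ωB97M-V/def2-TZVP//B3LYP-D3(BJ)/def2-SVP in the gas phase, unless something else is named, and a barrier is counted from the minimum at the reactant end of the path. The calculation gives a 69.0 kcal/mol barrier in electronic energy above the minimum at the reactant end of the path at ωB97M-V/def2-TZVP//B3LYP-D3(BJ)/def2-SVP in the gas phase. The two ends of the path are separated by a reaction energy of 23.8 kcal/mol in electronic energy between the minima at the two ends of the path at ωB97M-V/def2-TZVP//B3LYP-D3(BJ)/def2-SVP in the gas phase. As a check across methods, the same saddle point gives a barrier in electronic energy above the minimum at the reactant end of the path in the gas phase of 68.5 kcal/mol at B3LYP-D3(BJ)/def2-SVP, 69.8 kcal/mol at M06-2X/def2-TZVP and 69.0 kcal/mol at ωB97M-V/def2-TZVP.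

Now the forecast can be taken up item by item. On the forming bond: the blind forecast of 2.05 Å for C3-C4 at the transition state came out 0.10 Å too long, which counts as a hit. On the breaking bond: the forecast of 1.95 Å for C2-C4 came out 0.06 Å too long, which counts as a hit. On the place of the saddle point along the path: the blind forecast that the transition state would be late does not hold: this is a central transition state. On the height of the climb: the blind forecast of 48.0 kcal/mol for the barrier in electronic energy above the minimum at the reactant end of the path at ωB97M-V/def2-TZVP//B3LYP-D3(BJ)/def2-SVP in the gas phase came out 21.0 kcal/mol too low.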